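The forecaster could see the drawn structures, the bonds that change, the level of theory and the medium; it could see no energy, no length and no bond order from the calculation. The reactant `N[C@H:6]1[CH2:8][C@@H:2](N)[CH2:7]1` is a ring of four carbon atoms. Two of them, C2 and C6, each carry an amino group and lie opposite one another, and the other two, C7 and C8, are methylene carbons. The products are two molecules of the same enamine, `C=CN`. To reach them from the ring, C6-C8 breaks and C2-C7 breaks, while C6-C7 rises to a double bond and C2-C8 rises to a double bond. Each amino-bearing carbon therefore keeps one methylene neighbour and gives up the other.

The forecaster reasoned that a thermal splitting of such a ring into two alkenes is orbitally disfavoured along a symmetric path. It expected the passage to run through a stretched region in which both breaking bonds are long and the electrons only weakly paired, and it expected a high barrier for that reason. The forecaster argued that an amino group would stabilise a developing radical or electron-deficient centre on its own carbon through lone-pair donation. It thought that the same groups would also stabilise the enamine products by conjugation. Both effects should bring the barrier down relative to the unsubstituted hydrocarbon ring, but the forecaster judged that they could not remove the cost of stretching two carbon-carbon single bonds at once. The amino groups are placed symmetrically, one at each breaking bond, so the forecaster expected the two bonds to be stretched to the same degree. It guessed one common length for them. As to the position of the saddle point, the forecaster reasoned that the replacement of two sigma bonds by two pi bonds would make the reaction cost energy, and it guessed a central transition state.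

The geometry comes before the energy. In the optimised ring the calculation has C6-C8 measuring 1.56 Å at the reactant end of the path and C2-C7 measuring 1.56 Å. The saddle point, whose reacting atoms form a ring of four atoms, carries a single imaginary frequency of 1053i cm-1. There the optimised structure shows C6-C8 measuring 2.18 Å at the transition state. On this distance, the forecast of 2.15 Å for C6-C8 is 0.03 Å shorter than the calculated value and counts as a hit. The second breaking bond appears with C2-C7 measuring 2.18 Å. The forecast of 2.15 Å for C2-C7 is 0.03 Å shorter than the calculated value and counts as a hit. Within the imaginary mode, C6-C8 makes up 50% of the stretching of the two breaking bonds in the imaginary mode.

The next question is how high the saddle point lies over the ring. By convention, energies are given in electronic energy at ωB97M-V/def2-TZVP//B3LYP-D3(BJ)/def2-SVP in the gas phase, unless something else is named, and a barrier is counted from the minimum at the reactant end of the path. The splitting of the ring has a 78.8 kcal/mol barrier in electronic energy above the minimum at the reactant end of the path at ωB97M-V/def2-TZVP//B3LYP-D3(BJ)/def2-SVP in the gas phase. For the height of the climb, the blind forecast of 58.0 kcal/mol for the barrier in electronic energy above the minimum at the reactant end of the path at ωB97M-V/def2-TZVP//B3LYP-D3(BJ)/def2-SVP in the gas phase lies 20.8 kcal/mol under the calculated value. Across the whole step the calculation finds a reaction energy of 11.4 kcal/mol in electronic energy between the minima at the two ends of the path at ωB97M-V/def2-TZVP//B3LYP-D3(BJ)/def2-SVP in the gas phase.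

What remains is how far the bonding has changed at the saddle point. For this purpose the bond orders are of Wiberg's kind, in the IAO basis and the charges are IAO charges, at B3LYP-D3(BJ)/def2-SVP. The analysis of the saddle point yields a C6-C8 bond order of 0.34 at the transition state and a C2-C7 bond order of 0.34. The bonds that stay in the enamines show a C6-C7 bond order of 1.17 and a C2-C8 bond order of 1.17. Counted as progress, on average the two breaking bonds stand at 65% of their change in bond order. Regarding the place of the saddle point on the path, the blind forecast that the transition state would be central does not hold: the saddle point is late.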